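Which bonds are made and which are gone in the step `C=C[N:3]=[N+:2]=[N-:4].COC[CH:9]=[CH2:6]>>C=C[N:3]1[N:2]=[N:4][C@H:9](COC)[CH2:6]1`, and what stands at the atoms that react? As drawn, from left to right, this step is a 1,3-dipolar cycloaddition of an azide to an alkene. Two bonds have to be made: N3-C6 and N4-C9. Nothing is broken outright; what is gone is one bond of each of two double bonds, as N3-N2 drops to a single bond and C6-C9 drops to a single bond. On the left stand two molecules. The azide `C=C[N:3]=[N+:2]=[N-:4]` is a chain of three nitrogens, N3, N2 and N4, with a formal plus charge on N2 and a formal minus charge on N4, and N3 bears a vinyl group. The alkene `[CH2:6]=[CH:9]COC` is also an ether: its double bond joins C6, a methylene end with no substituent, to C9, which bears one hydrogen and the methoxymethyl group. On the right stands one molecule, the triazoline `C=C[N:3]1[CH2:6][C@@H:9](COC)[N:4]=[N:2]1`, a five-membered ring of three nitrogens and two carbons, with no formal charge on any atom. In it N3 is bonded to N2, C6 and the vinyl group, a double bond joins N2 to N4, and N4 is bonded to C9. C9 is a stereocentre, drawn as one configuration. Both levels are run on one set of geometries, from B3LYP-D3(BJ)/def2-SVP; all energies are electronic energies in the gas phase; reaction energies are differences between the separate, relaxed molecules of the two sides. This step's reaction energy reads -27.4 kcal/mol at B3LYP/def2-SVP and -33.1 kcal/mol at B3LYP-D3(BJ)/def2-SVP: the reaction energy shifts by -5.7 kcal/mol. For this class (636 counted steps), the same change of level shifts the reaction energy by -7.5 kcal/mol in the median, by -9.2 kcal/mol to -6.0 kcal/mol in eight of ten; this step is among those counted and lies over that span. As to a further step of the class, take 7.5 kcal/mol off its reaction energy at B3LYP/def2-SVP to estimate the one at B3LYP-D3(BJ)/def2-SVP, with a margin of 1.7 kcal/mol, that span's farthest reach from its median; the margin tells how well the one level can stand in for the other in this class, not how accurate either is. Worked on this step, -27.4 kcal/mol less 7.5 kcal/mol makes -34.9 kcal/mol, where B3LYP-D3(BJ)/def2-SVP gives -33.1 kcal/mol; the difference, 1.8 kcal/mol, is outside the margin.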